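The forecaster's first thought, on seeing `NO[C@@H]1CO[C@H]1O` drawn next to `NO[C@H](O)[C@@H]1CO1`, is that two oxygens would trade places across one carbon-carbon bond. Let us put that on the board with the labels, `N[O:3][C@@H:7]1C[O:5][C@H:6]1O>>N[O:3][C@H:6](O)[C@@H:7]1C[O:5]1`. C6 and C7 are neighbours in a four-membered ring that also holds O5 and a methylene carbon. C6 carries the hydroxyl group, and C7 carries O3, the oxygen of the aminooxy group. In the product C7-O3 is broken and C6-O3 is a new bond. In the same step C6-O5 breaks and C7-O5 forms, so the drawn ring of four atoms becomes a ring of three, and C6 sits outside it with both the hydroxyl group and O3.

From there the forecaster reasoned that both oxygens would have to bridge the two carbons at once in a tight arrangement of four centres. It thought the overlap in such an arrangement would be poor, and it expected the carbons to be left short of electrons with nothing good to help them. The barrier should therefore be costly in the forecaster's view. It expected some relief from the hydroxyl group on C6, which should feed into the positive character growing there as O5 departs. The forecaster judged the aminooxy group to be of no great help and no great harm. One small oxygen ring is swapped for another, so the forecaster reasoned that the two ends should lie near each other in energy. The saddle point should then sit near the middle of the path, and the two bonds of O5 were expected to be stretched to about the same length.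

Now we turn to the optimised saddle point, where the reacting atoms C6, C7, O3 and O5 form a ring of four atoms. We start with O5 and its new partner: the geometry has C7-O5 measuring 1.94 Å at the transition state. On that distance, the forecast of 1.90 Å for C7-O5 came out 0.04 Å too short, which counts as a hit. The other bond of O5 starts with C6-O5 measuring 1.44 Å at the reactant end of the path, and at the top of the path we find C6-O5 measuring 2.36 Å at the transition state. The forecast of 1.95 Å for C6-O5 came out 0.41 Å too short.

How far have the four bonds come? One convention before we answer: the charges are IAO charges and the bond orders are of Wiberg's kind, in the IAO basis. Going round the ring, C6-O5 has made 85% of its change in bond order at the transition state, and C7-O3 has made 54% of its change in bond order. For the two new bonds, C6-O3 has made 32% of its change in bond order, and C7-O5 has made 34% of its change in bond order. Over the whole set, the four forming and breaking bonds have made 51% of their change in bond order on average. As to where the saddle point lies, the blind forecast that the transition state would be central holds: the saddle point is central.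

What is left is the height. For the energies, the level is B3LYP-D3(BJ)/def2-SVP in the gas phase and the energies are given in electronic energy, unless something else is named; a barrier is counted from the minimum at the reactant end of the path. The two ends of the path are separated by a reaction energy of 7.8 kcal/mol in electronic energy between the minima at the two ends of the path at B3LYP-D3(BJ)/def2-SVP in the gas phase. At this level the two ends lie further apart in energy than the forecaster expected. With one further functional we get a barrier in electronic energy above the minimum at the reactant end of the path at M06-2X/def2-TZVP//B3LYP-D3(BJ)/def2-SVP in the gas phase that comes to 78.7 kcal/mol. With the other there is a barrier in electronic energy above the minimum at the reactant end of the path at ωB97M-V/def2-TZVP//B3LYP-D3(BJ)/def2-SVP in the gas phase that comes to 74.6 kcal/mol. At the level of the geometries themselves the calculation gives a barrier in electronic energy above the minimum at the reactant end of the path at B3LYP-D3(BJ)/def2-SVP in the gas phase that comes to 69.5 kcal/mol. The blind forecast of 45.0 kcal/mol for the barrier in electronic energy above the minimum at the reactant end of the path at B3LYP-D3(BJ)/def2-SVP in the gas phase came out 24.5 kcal/mol too low.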